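The first partner, `CC(=O)[C:1]#[N+:8][N-:5]C`, carries three reacting atoms in a row. C1 bears an acetyl group and is drawn with a triple bond to N8, which holds the formal positive charge. N8 is joined in turn to N5, which holds the formal negative charge and bears a methyl group. The second partner, `CO[C:6]#[CH:7]`, is an alkyne. Its carbon C6 carries a methoxy group, and its other carbon, C7, carries only a hydrogen atom. In the product `CO[c:6]1[c:1](C(C)=O)[n:8][n:5](C)[cH:7]1` these five atoms make up a five-membered ring.

Reading the two sides against each other gives the list of changes. C1-C6 forms, which places the acetyl group and the methoxy group on neighbouring ring carbons. N5-C7 forms, which sets the methyl-bearing nitrogen beside the ring carbon that keeps its hydrogen. Within the partners, C1-N8 and C6-C7 are both drawn as triple bonds on the reactant side and as ring bonds on the product side.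

Several questions remain that the drawings leave open. Where on the path does the transition state lie, and how high is it? How long are the two new bonds there? Do the bond changes take place in one stage or in several?

To speak of how far a bond has come, a measure is needed: the bond orders are of Wiberg's kind, in the IAO basis. For the energies a convention is needed as well: the level is B3LYP-D3(BJ)/def2-SVP in the gas phase and the energies are given in electronic energy, unless something else is named; a barrier is counted from the complex of the two partners.

The place to look at on the path is its highest point, and in particular the two gaps between the partners, from the acetyl-bearing carbon to the methoxy-bearing carbon and from the methylated nitrogen to the unsubstituted alkyne carbon. As for its location, the transition state comes at 20% of the stretch of the path in which the bonds change. The calculation finds that at 20% of the stretch of the path in which the bonds change the electronic energy at B3LYP-D3(BJ)/def2-SVP in the gas phase is 11.4 kcal/mol above the complex of the two partners, with C1-C6 at 2.29 Å (bond order 0.22), N5-C7 at 2.47 Å (0.18). On the standing of the two contacts, at the transition state, C1-C6 and N5-C7 are about equally far along. Weighed against the whole course of the reaction, judged by how far the bond changes have come, the transition state is early.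

The height of this point is the climb of the reaction. The path's own value is an 11.4 kcal/mol barrier in electronic energy above the complex of the two partners at B3LYP-D3(BJ)/def2-SVP in the gas phase. A single-point energy on the same geometries yields a 13.6 kcal/mol barrier in electronic energy above the complex of the two partners at ωB97M-V/def2-TZVP//B3LYP-D3(BJ)/def2-SVP in the gas phase.

The question of stages is settled by following all bond orders through the stretch: along the path the bonds change in one stage. Two markers locate the new bonds within it. For the carbon-carbon contact, C1-C6 reaches half of its change at 43% of the stretch of the path in which the bonds change. For the nitrogen-carbon contact, N5-C7 reaches half of its change at 52% of that stretch.

What remains is the product side of the path, where the ring is closing and the same two distances and the energy are again the things to look at: at 75% of the stretch of the path in which the bonds change the electronic energy at B3LYP-D3(BJ)/def2-SVP in the gas phase is 47.5 kcal/mol below the complex of the two partners, with C1-C6 at 1.56 Å (bond order 1.04), N5-C7 at 1.83 Å (0.89).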